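Whoever forecasts this step from the drawing alone has the structures and the bonds marked on them, and no energy or distance from any calculation: `N(C)(S(=O)(=O)N(C)C[C@@H](c1c[c:5](OCc2nc3ccccc3cc2)[cH:8][cH:7]c1)O)C.[CH3:6]>>n1c2c(cccc2)ccc1CO[C:5]1[C@H:8]([CH:7]=CC([C@@H](O)CN(S(N(C)C)(=O)=O)C)=C1)[CH3:6]`. The change drawn is an addition of a small carbon radical to a ring carbon of a six-membered aromatic ring. In the substrate a ring of six carbons carries an ether oxygen at C5, and that oxygen leads through a methylene group to a quinoline ring. C8 stands next to C5 and bears one hydrogen. On the product side C8 carries C6 and one hydrogen, and C5 bears the unpaired electron. The new bond C8-C6 forms, and C8-C5 and C7-C8 each drop to a single bond.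

The forecaster reasoned that the methyl radical was small and nearly neutral in polarity, so the step should resemble addition to plain benzene. It argued that the cost to the ring should be offset by the early formation of the new carbon-carbon bond. The oxygen lone pair was expected to stabilise the adjacent radical centre slightly. The forecaster judged that the same oxygen would do little by enriching the ring. The side chain was expected to have almost no electronic influence. The forecaster thought that the free energy barrier would be dominated by the entropy lost when two separate species combine. It pictured a transition state that would be early. It expected the forming C8-C6 bond to be long there.

In what follows, values are gas-phase free energy (1 atm, 298 K, Grimme's treatment of low modes), measured from the separate molecules. A neural network potential named OrbMol v2 yielded both geometries and energies. The step comes out with a -4.7 kcal/mol reaction energy, between the separate, relaxed molecules of the two sides. Its height is a barrier of 19.0 kcal/mol; the blind forecast of 16.0 kcal/mol for the barrier proved 3.0 kcal/mol too low. The path began from a single initial conformer.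

The geometry can be read in three structures. Around C8 the ring of the substrate shows C8-C5 measuring 1.39 Å at the path's reactant end and a C7-C8 distance of 1.38 Å at the path's start. The methylated ring shows a C8-C5 separation of 1.50 Å at the product end of the path, a C7-C8 distance of 1.50 Å at the path's end and a C8-C6 distance of 1.54 Å at the path's product end. Between those two structures stands one with C8-C5 at 1.42 Å in the transition state, a C7-C8 distance of 1.41 Å at the saddle and a C8-C6 distance of 2.20 Å at the saddle point. The forecast of 2.29 Å for C8-C6 turned out 0.09 Å too long. The potential was fitted to ωB97M-V/def2-TZVPD. The energy of the separated reactants was raised by four tenths of a kcal/mol, a shift fitted to DFT on like steps.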